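B: What does one group on a reacting carbon do to the barrier of this step?

A: Take the 4-cyanophenyl member: `C[C-:7]([CH:3]=[CH2:5])[N+:9]#[C:6]c1ccc(C#N)cc1>>C[C:7]1=[CH:3][CH2:5][C:6](c2ccc(C#N)cc2)=[N:9]1`. Its counterpart starts from `C=C[C-](C)[N+]#CC(F)F`, the same chain with a difluoromethyl group in place of the 4-cyanophenyl group.

B: Read the first structure for me. Where are the formal charges, and what has to change?

A: The formal negative charge sits on C7, which also carries a methyl group and the vinyl unit of C3 and C5. The formal positive charge sits on N9, and N9 is triply bonded to C6. The new bond is C6-C5. C7-C3 rises to a double bond, C3-C5 drops to a single bond, and C6-N9 drops to a double bond. The product `CC1=CCC(c2ccc(C#N)cc2)=N1` has a five-membered ring.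

B: And the change of group: where does it stand relative to that new bond?

A: On C6 itself, an atom that gains a bond. The group is attached directly to one end of C6-C5. Nothing else differs between the two members.

B: So three things are open. Does the barrier change with the group, and in which direction? What charge sits on C6 and on C5 at the transition state of each member? Where does each step end?

A: The barrier comes next. What follows is electronic energy at ωB97M-V/def2-TZVP on geometries from B3LYP-D3(BJ)/def2-SVP in the gas phase, with each barrier counted from the reactant at its lowest located minimum, wherever nothing else is named. Going from the 4-cyanophenyl member to the difluoromethyl member raises the barrier in electronic energy above the reactant at its lowest located minimum at ωB97M-V/def2-TZVP//B3LYP-D3(BJ)/def2-SVP in the gas phase by 1.6 kcal/mol, from 9.1 kcal/mol to 10.7 kcal/mol.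

B: Now the saddle points. Where on the path does each stand, and what does C6 carry there?

A: By bond order is meant the Wiberg bond order in the IAO basis, by charge the IAO charge, at B3LYP-D3(BJ)/def2-SVP. In the calculation, the transition state is early in both members. The group stands on C6, and that atom comes up next. The charge on C6 at the transition state of the 4-cyanophenyl member, 0.02 e, is more positive than that at the transition state of the difluoromethyl member, -0.02 e.

B: And C5, the atom that C6 meets?

A: The 4-cyanophenyl member shows a charge of -0.31 e on C5 at the transition state of the 4-cyanophenyl member, and the difluoromethyl member shows a charge of -0.29 e on C5 at the transition state of the difluoromethyl member.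

B: Where does each step end?

A: The difluoromethyl member closes to `C[C:7]1=[CH:3][CH2:5][C:6](C(F)F)=[N:9]1`, with its own group on C6. As computed for the two ring closures, the reaction energy in electronic energy between the reactant and the product, each at its lowest located minimum at ωB97M-V/def2-TZVP//B3LYP-D3(BJ)/def2-SVP in the gas phase for the 4-cyanophenyl member, -53.2 kcal/mol, and that for the difluoromethyl member, -52.5 kcal/mol, are about the same.

B: And the barrier at the level used for the geometries?

A: Again from the calculation, the barrier in electronic energy above the reactant at its lowest located minimum at B3LYP-D3(BJ)/def2-SVP in the gas phase for the 4-cyanophenyl member, 11.6 kcal/mol, and that for the difluoromethyl member, 12.3 kcal/mol, are about the same.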